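At the reactant end of the path, before any bond has started to change, the molecule is a cyclopentadiene ring with one saturated carbon, and the whole step as drawn is `C[C:2](=O)[C@:1]1(C)[CH:3]=[CH:5][C:8](CC#N)=[CH:6]1>>C[C:2](=O)[C@H:3]1[C:1](C)=[CH:6][C:8](CC#N)=[CH:5]1`. As drawn, from left to right, this step is a [1,5]-sigmatropic shift of an acyl group around a cyclopentadiene ring.

The ring of the reactant has five members: C1, C3, C5, C8 and C6. C1 is its saturated carbon, a quaternary centre and the one stereocentre of the molecule. It carries two substituents outside the ring, an acetyl group bound through its carbonyl carbon C2 and a methyl group, and within the ring it is joined to C3 and C6. The two double bonds of the ring are C3-C5 and C8-C6, so the diene runs from C3 through C5 and C8 to C6, and C1 closes the ring between the two ends of that diene. C3, C5 and C6 each bear one hydrogen. C8 bears a cyanomethyl group, whose methylene carbon links the ring to the cyano group. The two ring neighbours of C1 differ in what stands next to them: C3 is bonded to C5, which carries a hydrogen, whereas C6 is bonded to C8, the carbon with the cyanomethyl group.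

One bond breaks and one forms. C2-C1 breaks and the new bond C2-C3 forms, so the acetyl group passes from C1 to the neighbouring ring carbon C3, and C2 is the atom that changes partners. The acetyl group keeps its methyl group and its carbonyl oxygen. Four ring bonds change their order as drawn: C1-C6 rises to a double bond, C5-C8 rises to a double bond, C3-C5 drops to a single bond, and C8-C6 drops to a single bond. In the product the saturated carbon and stereocentre is C3, which carries its hydrogen and the acetyl group. C1 keeps its methyl group and is now an alkene carbon, double-bonded to C6. C8 keeps the cyanomethyl group and is double-bonded to C5. The ring still has five members, and its diene now runs from C1 through C6 and C8 to C5.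

Counted from the minimum at the reactant end of the path, the energies are electronic, at B3LYP-D3(BJ)/def2-SVP in the gas phase; how far a bond has come is measured by the share made of its change in Wiberg bond order from end to end of the path. 18.3 kcal/mol up to the saddle point, -3.0 kcal/mol from end to end of the path. The saddle point has C2-C3 at 1.94 Å (bond order 0.40) and C2-C1 at 1.94 Å (bond order 0.40). At the saddle point the two forming and breaking bonds have come 49% of their way on the mean; its class, 97 steps computed alike, has a median of 50%, with eight of ten from 48% to 52%: this step lies at the lower edge of that span, within a point of its end. These steps split at their median reaction energy, -1.7 kcal/mol: the half with the lower reaction energies has its saddle points at a median of 49%, the other half at 50%: within a point of each other: in this class the two halves do not part; this step is of the half with the lower reaction energies. Beside two other classes computed alike, from the most downhill on, each with its median reaction energy and the median of how far the bonds have come at its saddle points: 258 steps of the kind a 1,3-dipolar cycloaddition of an azomethine ylide to an alkene: -43.0 kcal/mol, 27%; 327 steps of the kind a retro-Diels-Alder loss of dinitrogen from a 3,6-dihydropyridazine to a diene: -31.5 kcal/mol, 39%; this step's own class, 97 steps: -1.7 kcal/mol, 50%. In this step's class the bonds have come within 2 points of the class's median in eight of ten or more of the steps: so much to allow for on a next step of the class.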